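The groups next to the metal give the first reading of this step: `C#CC[C@H]1C[C@H](n2cccc2[C:8](C(F)(F)F)=[O:6])C(=O)O1.[MnH:1]<-1<-2(<-[C-]#[O+])(<-[P:2](C)(CC[NH:4]1CC[P:7]2(C)C)C)<-[C-]#[O+]>>C#CC[C@H]1C[C@H](n2cccc2[C@@H:8](C(F)(F)F)[O-:6])C(=O)O1.[Mn+:1]<-1<-2(<-[NH:4](CC[P:2]1(C)C)CC[P:7]2(C)C)(<-[C-]#[O+])<-[C-]#[O+]`. The ligands on Mn1 at the start include two carbon monoxide ligands and an amine pincer with two dimethylphosphino arms. Arrows in the drawing mark ligands that give both electrons of the bond. The pincer holds Mn1 through N4, P2 and P7, ethylene bridges link the nitrogen to each phosphorus, and H4 sits on N4. H1 completes the set on Mn1 as a terminal hydrogen. The partner is an organic molecule built around a pyrrole ring. The ring nitrogen is bonded to a five-membered lactone that bears a propargyl group, and the neighbouring ring carbon carries the trifluoroacetyl group, in which C8 is bonded to O6 and to a trifluoromethyl group. The two molecules lie together as a single complex at the start. The change drawn is a hydride transfer from manganese to a carbonyl carbon, which gives an ion pair. As the drawing has it, C8-H1 forms while Mn1-H1 breaks. The source of energies and structures is a neural network potential named OrbMol v2. All three points were calculated with paired spins, as a singlet.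

The drawing leaves several matters open. How far has H1 come from Mn1 and toward C8 at the transition state? Along what path does it pass between them? Does O6 meet H4 on the way, and does the pincer stay in place around Mn1? Does H1 part from the metal at the end? What does the passage cost in each direction?

The shape is read at the three points, beginning in the first minimum, where H1 stands on Mn1 and C8 carries O6 as a carbonyl group. No bond lengths are given for the start and the end, as too few were checked. The moving hydrogen comes first. C8-H1 reads 1.77 Å in the transition structure, and Mn1-H1 is 1.71 Å in the transition state. The angle Mn1-H1-C8 is 152° in the transition state. The carbonyl group and the amine hydrogen follow. O6-C8 comes to 1.24 Å in the transition structure, and at the saddle point O6···H4 stands at 1.95 Å. N4-H4 comes to 1.02 Å at the saddle. The pincer atoms complete the picture. At the transition state Mn1-N4 reads 2.14 Å, and at the transition state Mn1-P7 is 2.25 Å. Mn1-P2 reads 2.27 Å at the transition state. In the second minimum, C8 carries the former H1, O6 bears the negative charge and the manganese fragment bears the positive charge. The step ends at an ion pair, in which O6 is held by H4 on N4. It is not drawn, but at the end H1 is still held by Mn1 as well.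

The energies come last. OrbMol v2 imitates ωB97M-V/def2-TZVPD, and a small network trained at that level on like steps corrected its electronic energies. Electronic energies hold no zero-point energy, and a hydrogen moves in this step. Counting starts at the starting minimum, with gas-phase electronic energy. The passage takes a climb of 2.4 kcal/mol to the saddle point. A single arrangement and conformer of the partners was followed, and a lower one is not ruled out. The step ends 11.8 kcal/mol below its start, and the second minimum faces a return barrier of 14.2 kcal/mol. In one direction, forward or back, the barrier is near the method's error.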